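Start with the groups at the reacting atoms: in the imine `c1cc([N:6]=[CH2:8])co1`, N6 sits on a furan ring, at a ring carbon separated from the ring oxygen by one carbon, and C8 is a methylene end, double-bonded to N6 and carrying two hydrogens. In the amine borane `[BH3-:4][NH3+:1]`, B4 holds H4 and two further hydrogens and bears the formal minus charge, while N1 holds H1 and two further hydrogens and bears the formal plus charge. The product side is `[BH2:4][NH2:1]` and `c1cc([NH:6][CH3:8])co1`. As drawn, from left to right, this step is a transfer of two hydrogens from an amine borane to an imine. H4 passes from B4 to C8, and H1 passes from N1 to N6. B4-H4 and H1-N1 break; H4-C8 and H1-N6 are the new bonds. C8-N6 drops to a single bond. The product from the amine borane has two hydrogens each on B4 and N1 and carries no formal charges. In the other product, C8 is a methyl carbon with three hydrogens, and N6 is an amine nitrogen bearing the former H1, the methyl group and the furan ring. Both levels are run on one set of geometries, from B3LYP-D3(BJ)/def2-SVP; reaction energies are differences between the separate, relaxed molecules of the two sides; electronic energies in the gas phase are used throughout. From B3LYP-D3(BJ)/def2-SVP to B3LYP-D3(BJ)/def2-TZVP this step's reaction energy goes from -34.0 kcal/mol to -33.1 kcal/mol; that is a shift of +0.9 kcal/mol. In this class, with 127 steps counted, the shift has its median at +1.1 kcal/mol; +0.5 kcal/mol to +1.8 kcal/mol holds eight of ten; this step is among those counted and lies inside that span. For a further step in this class, its reaction energy at B3LYP-D3(BJ)/def2-SVP plus 1.1 kcal/mol stands for the one at B3LYP-D3(BJ)/def2-TZVP, usually to within 0.7 kcal/mol (how far that span reaches from its median); that margin is on the change of level alone. Worked on this step, -34.0 kcal/mol plus 1.1 kcal/mol makes -32.9 kcal/mol; at B3LYP-D3(BJ)/def2-TZVP the calculation gives -33.1 kcal/mol; the difference, 0.2 kcal/mol, is inside the margin.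

How often such an estimate holds was counted on some computed cases of the class; for further cases it may hold less often.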